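In `C=C(/[C:6](C)=[CH:3]\O)[NH:1]C>>C=C1[C-:6](C)[C@@H:3](O)[N@@H+:1]1C`, the nitrogen N1 carries one hydrogen and a methyl group, and C3, double-bonded to C6, carries one hydrogen and a hydroxyl group. The class of this step gathers steps that start from one molecule, drawn from a public data set and recomputed alike, in each of which, as here, a carbon-nitrogen bond forms and a carbon-carbon double bond becomes a single bond. In the steps of one class the same bonds change and the same ones share an atom; the members have at most 10 non-hydrogen atoms. The reactant is an open-chain diene. Its unlabelled central carbon bears a terminal methylene group through a double bond and holds N1 and C6 through single bonds. C6 also bears a methyl group, and its double bond to C3 is the second double bond of the diene. The hydroxyl group on C3 makes that end of the chain an enol, and N1 on the central carbon makes the other double bond an enamine. Along the chain, the central carbon and C6 stand between N1 and C3. In the step, N1-C3 forms and C6-C3 drops to a single bond. The product contains a new four-membered ring of N1, C3, C6 and the carbon that carries the methylene group. In this ring, N1 bears a formal positive charge, its hydrogen and its methyl group; C6 bears a formal negative charge and its methyl group; and C3 has N1 as a new neighbour. Geometries from B3LYP-D3(BJ)/def2-SVP; on them electronic energies in the gas phase, barriers from the minimum at the reactant end of the path. This step's barrier is 63.9 kcal/mol at M06-2X/def2-TZVP and 62.0 kcal/mol at ωB97M-V/def2-TZVP: it moves by -1.9 kcal/mol. Among the 96 steps of its class computed alike the median move is -1.2 kcal/mol; between -2.0 kcal/mol and 0.0 kcal/mol lie eight of ten: this step lies inside that span. To estimate the barrier at ωB97M-V/def2-TZVP of a next step computed alike, take its barrier at M06-2X/def2-TZVP, add the median of the class and keep 1.2 kcal/mol as allowance; eight of ten or more of the counted steps lay inside. This step's own barriers, 63.9 kcal/mol at M06-2X/def2-TZVP and 62.0 kcal/mol at ωB97M-V/def2-TZVP, differ by 1.9 kcal/mol; adding the median gives 62.7 kcal/mol and leaves 0.7 kcal/mol: within the allowance. This step is one of the 96 steps counted.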